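Let us start with what is drawn. The molecule `O=C[C@H:2]1[CH2:1][C:3](=O)[O:9]1` has a four-membered ring. The formyl group stands on C2, which also holds O9. C3 carries the carbonyl oxygen and is bonded to O9, and C1 is the methylene that links C2 and C3.

On the way to `[CH2:1]=[CH:2]C=O` and `O=[C:3]=[O:9]`, C1-C3 breaks, C2-O9 breaks, C1-C2 rises to a double bond, and O9-C3 rises to a double bond. The saddle point that the calculation finds for this step has the formyl group turned s-cis to the forming C1-C2 double bond.

How high does that saddle point stand? And when we say "the barrier", which number do we mean: which kind of energy, counted from which minimum?

We need a convention on the board: unless something else is named, an energy here is an electronic energy at ωB97M-V/def2-TZVP on geometries from B3LYP-D3(BJ)/def2-SVP in the gas phase, and a barrier is counted from the reactant at its lowest located minimum. For the ring opening, the calculation gives a barrier in electronic energy above the reactant at its lowest located minimum at ωB97M-V/def2-TZVP//B3LYP-D3(BJ)/def2-SVP in the gas phase that comes to 45.0 kcal/mol.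

What happens to the number as we go from one kind of energy to the next? Our next entry is a barrier in electronic energy with zero-point energy above the reactant at its lowest located minimum at ωB97M-V/def2-TZVP//B3LYP-D3(BJ)/def2-SVP in the gas phase that comes to 42.7 kcal/mol. As a shift, going from electronic energy to electronic energy with zero-point energy at B3LYP-D3(BJ)/def2-SVP in the gas phase lowers the barrier, counted from the reactant at its lowest located minimum, by 2.3 kcal/mol.

Enthalpy is the next rung, and there we write down a barrier in enthalpy above the reactant at its lowest located minimum at ωB97M-V/def2-TZVP//B3LYP-D3(BJ)/def2-SVP in the gas phase that comes to 42.9 kcal/mol. Free energy comes after it, and the calculation has a barrier in free energy (harmonic, 1 atm) above the reactant at its lowest located minimum at ωB97M-V/def2-TZVP//B3LYP-D3(BJ)/def2-SVP in the gas phase that comes to 42.5 kcal/mol. The low modes get their own treatment in a barrier in free energy (low modes after Grimme, 1 atm) above the reactant at its lowest located minimum at ωB97M-V/def2-TZVP//B3LYP-D3(BJ)/def2-SVP in the gas phase that comes to 42.4 kcal/mol.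

The standard state of a free energy is the reference condition at which every species is taken to stand, a fixed pressure for a gas and a fixed concentration for a dissolved species.

Moving the harmonic entry to the concentration scale, we have a barrier in free energy (harmonic, 1 M) above the reactant at its lowest located minimum at ωB97M-V/def2-TZVP//B3LYP-D3(BJ)/def2-SVP in the gas phase that comes to 42.5 kcal/mol. The low-mode entry on that scale becomes a barrier in free energy (low modes after Grimme, 1 M) above the reactant at its lowest located minimum at ωB97M-V/def2-TZVP//B3LYP-D3(BJ)/def2-SVP in the gas phase that comes to 42.4 kcal/mol.

That leaves the starting point of the count. Every entry so far starts from the reactant at its lowest located minimum. The path has a minimum of its own at the reactant end, and from that point we write a barrier in electronic energy above the minimum at the reactant end of the path at ωB97M-V/def2-TZVP//B3LYP-D3(BJ)/def2-SVP in the gas phase that comes to 44.7 kcal/mol.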